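Take the drawing and begin with what sits on the reacting atoms: `C[n:1]1[n:8][n:9][c:5](-c2ccc(-c3c(F)c(F)c(F)c(F)c3F)cc2)[n:2]1>>C[N-:1][N+:2]#[C:5]c1ccc(-c2c(F)c(F)c(F)c(F)c2F)cc1.[N:8]#[N:9]`. A methyl group sits on N1, and C5 carries a benzene ring whose para position bears a pentafluorophenyl ring. The step drawn here, read from left to right, is a loss of dinitrogen from a 2-substituted tetrazole to a nitrile imine.

What are you looking at on the left? One molecule, the tetrazole, with a five-membered ring of four nitrogen atoms and one carbon atom and no formal charges as drawn. Go round it with me from N1: N1 is bonded to N8, N8 to N9, N9 to C5, C5 to N2, and N2 closes the ring onto N1. You will see that N2, N8 and N9 carry no substituent at all.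

And on the right? Two separate molecules. One is dinitrogen, N8 and N9 joined by a triple bond, with nothing else attached. The other is the nitrile imine, an open chain of N1, N2 and C5. Its N1 has the methyl group and a formal negative charge, its N2 has a formal positive charge, and its C5 is triple-bonded to N2 and has the two-ring aryl unit as its other partner.

Which bonds are gone? C5-N9 is lost and N1-N8 is lost, and the ring opens at those two places. Which bonds are new? None between atoms that were apart on the left: both triple bonds you see on the right, C5-N2 and N8-N9, join atoms that are ring neighbours in the tetrazole.

A reaction energy is the difference between the separate, relaxed molecules of the two sides; the comparison is of electronic energies in the gas phase; both levels are run on one set of geometries, from B3LYP-D3(BJ)/def2-SVP. This step's reaction energy is 24.6 kcal/mol at B3LYP/def2-SVP and 28.4 kcal/mol at B3LYP-D3(BJ)/def2-SVP: a shift of +3.8 kcal/mol. Among the 274 steps counted for this class, the shift has a median of +3.6 kcal/mol, eight of ten from +2.9 kcal/mol to +4.3 kcal/mol; among those counted, this step lies inside that span. Given a further step of the class, its reaction energy at B3LYP/def2-SVP plus 3.6 kcal/mol stands for the one at B3LYP-D3(BJ)/def2-SVP, allowing 0.7 kcal/mol (how far the span above reaches from its median); such a margin covers the move from one level to the other and says nothing of the error left at the second. This step by the rule: 24.6 kcal/mol plus 3.6 kcal/mol comes to 28.2 kcal/mol; the calculation at B3LYP-D3(BJ)/def2-SVP has 28.4 kcal/mol; the difference, 0.2 kcal/mol, is inside the margin.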